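Start with the groups that sit at the reacting atoms of this step: `CC(=O)[C:3]1=[CH:11][C@H:7]2[C:2](=O)[O:1][C@@H:6]1[C:4](c1ccccc1)=[CH:5]2>>O=[C:2]=[O:1].CC(=O)[c:3]1[cH:6][c:4](-c2ccccc2)[cH:5][cH:7][cH:11]1`. The step drawn here, read from left to right, is a retro-Diels-Alder loss of carbon dioxide from the bicyclic adduct of a 2-pyrone and an alkyne. What do you see at those atoms? C7 and C6 are the two bridgeheads of the bicyclic skeleton, and each carries one hydrogen. C7 is bonded to C2, the carbonyl carbon of the lactone bridge, and C6 is bonded to O1, the ring oxygen of that same bridge. And what stands next to them? C6 has two carbon neighbours: C3, which carries the acetyl group, and C4, which carries the phenyl group. C3 is double-bonded to C11, a carbon with one hydrogen that is joined to C7. C4 is double-bonded to C5, also a carbon with one hydrogen and also joined to C7. You are looking at three bridges between C7 and C6, then: the lactone bridge and two alkene bridges. Which bonds break? Two of them, C7-C2 and C6-O1, and the whole lactone bridge leaves as one molecule. O1-C2 rises to a double bond, and C2 now bears two oxygens and nothing else. What is new in the other product? The six carbons C3, C6, C4, C5, C7 and C11 now make up a benzene ring, with the acetyl and phenyl groups meta to each other. Both barriers are electronic energies in the gas phase, counted from the reactant at its lowest located minimum, on geometries from B3LYP-D3(BJ)/def2-SVP. This step's barrier is 21.7 kcal/mol at M06-2X/def2-TZVP and 21.3 kcal/mol at ωB97M-V/def2-TZVP: it moves by -0.4 kcal/mol. Among the 357 steps of its class computed alike the median move is -0.4 kcal/mol; between -0.7 kcal/mol and -0.1 kcal/mol lie eight of ten: this step lies inside that span. The barrier at ωB97M-V/def2-TZVP of a next step computed alike is estimated by its barrier at M06-2X/def2-TZVP with the class's median added, give or take 0.3 kcal/mol: it held in eight of ten or more of these steps. If nothing is added, this step's barrier at M06-2X/def2-TZVP is 0.4 kcal/mol off the one at ωB97M-V/def2-TZVP; once the median is added the distance is 0.0 kcal/mol (the sum: 21.3 kcal/mol): within the allowance. This step belongs to the 357 steps counted.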